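In `C[c:6]1[n:3][n:9][cH:5][n:1][n:4]1.C[Si](C)(C)[C:8]#[CH:7]>>C[Si](C)(C)[C:8]1=[CH:7][C@:6]2(C)[N:3]=[N:9][C@H:5]1[N:1]=[N:4]2`, C6-C7 and C5-C8 are the two bonds to be made, and what is broken is bond order alone, in the ring and in the triple bond.

The step drawn here, read from left to right, is a Diels-Alder reaction of an azine with an alkyne.

What are the two molecules? The azine is a tetrazine, a six-membered ring of four nitrogens and two carbons. C6 bears a methyl group and C5 a hydrogen. The alkyne is terminal: C7 bears a hydrogen and C8 a trimethylsilyl group.

Which atoms meet? C6, the methyl carbon of the ring, bonds to C7, the alkyne carbon with the hydrogen. C5 bonds to C8, the silyl-bearing carbon.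

Where does bond order change? C7-C8 goes from a triple to a double bond. C6-N3, C6-N4, N9-C5 and N1-C5 each drop to a single bond. N3-N9 and N4-N1 each rise to a double bond.

What is new in the product? It is a bicyclic cage, with C6 and C5 as bridgeheads linked by three two-atom bridges, one of carbon and two of nitrogen.

Electronic energies in the gas phase, barriers from the separated molecules; both levels on geometries from B3LYP-D3(BJ)/def2-SVP.

Between M06-2X/def2-TZVP and ωB97M-V/def2-TZVP this step's barrier moves by +0.1 kcal/mol: from 15.5 kcal/mol to 15.6 kcal/mol.

Computed alike, 182 steps of its class show a median move of -0.2 kcal/mol; eight of ten of those steps lie between -0.7 kcal/mol and +0.2 kcal/mol: this step lies inside that span.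

In the median the class hardly moves, by -0.2 kcal/mol: what matters is the allowance; take the barrier at M06-2X/def2-TZVP of a next step computed alike and add the median of its class; the barrier at ωB97M-V/def2-TZVP should lie within 0.5 kcal/mol of that: among the steps counted the allowance covered eight of ten or more.

The bare distance between this step's two barriers is 0.1 kcal/mol; after the median is added the sum, 15.3 kcal/mol, stands 0.3 kcal/mol away, within the allowance; here the barrier at M06-2X/def2-TZVP taken as it is lies nearer than the sum.

The 182 steps counted include this step.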